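`CC[N:1]=[N+:2]=[N-:4].COC(=O)CC[C:6]#[CH:7]>>CC[n:1]1[n:2][n:4][c:6](CCC(=O)OC)[cH:7]1`

`CC[N:1]=[N+:2]=[N-:4].c1ccc(C[C:6]#[CH:7])nc1>>CC[n:1]1[n:2][n:4][c:6](Cc2ccccn2)[cH:7]1`

One class holds both reactions shown: taken from left to right as drawn, either one is a 1,3-dipolar cycloaddition of an azide to an alkyne.

One group is swapped between the two: the (methoxycarbonyl)methyl member has a (methoxycarbonyl)methyl group where the 2-pyridyl member has a 2-pyridyl group, a pyridine ring bound through the carbon next to its ring nitrogen. On the left-hand side of each reaction stand two molecules: ethyl azide, with the ethyl group on N1 of the open chain N1, N2, N4, and a terminal alkyne, whose triple bond C6-C7 has a hydrogen on C7 and a methylene on C6. On the right-hand side stands one molecule, built on a five-membered ring of N1, N2, N4, C6 and C7. The right-hand side has two bonds that the left-hand side lacks, N1-C7 and N4-C6, in both members alike. Gone are the triple bond C6-C7, which is a ring bond on the right, and the formal charges on N2 and N4 of the azide chain. The changed group stands on neither of the atoms whose bonds change. On the left-hand side it is attached to the methylene on alkyne carbon C6; on the right-hand side, to that methylene on ring carbon C6. On both sides it is further off than next to C6, with the methylene between them.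

Reactants and products keep the structures optimised at B3LYP-D3(BJ)/def2-SVP, at whichever level their energy is computed; the reaction energies compared are electronic ones, for the gas phase; a difference of 1.0 kcal/mol or less is too close to call; above that, the lower reaction energy is the more negative or less positive one; one definition serves both members: right-hand side less left-hand side, taken between the separate, relaxed molecules of the two sides.

Taken at M06-2X/def2-TZVP, the reaction energy is -73.3 kcal/mol in the (methoxycarbonyl)methyl member's case and -72.1 kcal/mol in the 2-pyridyl member's; the (methoxycarbonyl)methyl member's reaction energy is the lower of the two, by 1.2 kcal/mol.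

At ωB97M-V/def2-TZVP, -76.9 kcal/mol is computed as the reaction energy of the (methoxycarbonyl)methyl member, -75.8 kcal/mol as that of the 2-pyridyl member: a difference of 1.1 kcal/mol, and the (methoxycarbonyl)methyl member lies lower.

Run the 2-pyridyl member's reaction forwards and the (methoxycarbonyl)methyl member's backwards, on paper: the energy of that exchange is the 2-pyridyl member's reaction energy less the (methoxycarbonyl)methyl member's.

From M06-2X/def2-TZVP to ωB97M-V/def2-TZVP, -3.6 kcal/mol is the shift of the (methoxycarbonyl)methyl member's reaction energy and -3.7 kcal/mol that of the 2-pyridyl member's: the difference goes from +1.2 kcal/mol to +1.1 kcal/mol, a change of 0.1 kcal/mol.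

Within the class (697 counted pairs from 504 reactions), 0.2 kcal/mol is the median size of a difference's change, 3.5 kcal/mol that of a reaction energy's shift; in eight pairs out of ten the change is 0.4 kcal/mol or less; a lower member is named at M06-2X/def2-TZVP in 469 pairs; at ωB97M-V/def2-TZVP that member stays lower in 432, gives way in none, and the call is too close in 37; the pairs counted for the class include this pair.

If a pair is a new one of this class, estimate the difference at ωB97M-V/def2-TZVP by the one at M06-2X/def2-TZVP; eight times out of ten the two lie within 0.4 kcal/mol; the ranking is kept in 432 of 469 ranked pairs; for a single reaction energy the median shift is 3.5 kcal/mol: at least twice a difference's 0.2 kcal/mol; the counts compare one setting with the other and give no verdict on either level.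

Held against that rule, this pair's difference changes by 0.1 kcal/mol, within the rule's 0.4 kcal/mol; and the (methoxycarbonyl)methyl member keeps the lower reaction energy from M06-2X/def2-TZVP to ωB97M-V/def2-TZVP.

How often such an estimate holds was counted on some computed cases of the class; for further cases it may hold less often.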